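How high is the barrier in the step `C[C:9](=[CH2:1])[CH2:8][B-:2](F)(F)[N+:4](C)=[CH2:5]>>C[C:9]([CH2:1][CH2:5][N:4](C)[B:2](F)F)=[CH2:8]`, and how far have its bonds changed at the saddle point? The step drawn here, read from left to right, is a transfer of the allyl group from boron to the imine carbon within the adduct of an allylborane with an imine, over a ring of six, giving an aminoborane.

In the reactant, B2 bears two fluorines and C8 and is bound to N4, which carries a methyl group and a double bond to the methylene end C5. Boron has a formal negative charge and nitrogen a formal positive charge. The carbon chain on boron runs from C8 to C9, which bears a methyl group, and on to the methylene end C1, with a double bond between C9 and C1. C1-C5 forms and C8-B2 breaks. C9-C8 rises to a double bond, while C1-C9 and N4-C5 each drop to a single bond. The atoms C1, C9, C8, B2, N4 and C5 are the reacting atoms. How far has each bond come at the saddle point, and where between reactant and product does that point lie?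

At the transition state, the reacting atoms form a ring of six atoms in a boat shape. The optimised structure has 2.11 Å for C1-C5 and 1.85 Å for C8-B2 at the transition state. The end points of these two bonds are C1-C5 at 1.54 Å at the product end of the path and C8-B2 at 1.63 Å at the reactant end of the path.

For the progress of the bonds, by bond order is meant the Wiberg bond order in the IAO basis, by charge the IAO charge, at B3LYP-D3(BJ)/def2-SVP. In these terms, C1-C5 stands at 45% of its change in bond order at the transition state, and C8-B2 stands at 34% of its change in bond order. Around the ring, the saddle point shows a C9-C8 bond order of 1.30, a C1-C9 bond order of 1.43 and an N4-C5 bond order of 1.40. The boron-nitrogen link stands at a B2-N4 bond order of 0.87. On average the two forming and breaking bonds stand at 39% of their change in bond order. In the calculation, this is an early transition state, and along the path the bonds change in one stage.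

What happens to the charge on C5, the carbon that receives the new bond? The atom carries -0.05 e on C5 at the reactant end of the path and -0.10 e on C5 at the transition state.

How high, then, is the climb? Unless something else is named, an energy here is an electronic energy at PBE0-D3(BJ)/def2-SVP on geometries from B3LYP-D3(BJ)/def2-SVP in the gas phase and a barrier is counted from the reactant at its lowest located minimum. The calculation gives a barrier of 10.7 kcal/mol at PBE0-D3(BJ)/def2-SVP//B3LYP-D3(BJ)/def2-SVP in the gas phase, in electronic energy, above the reactant at its lowest located minimum. Turning to the medium, going from the gas phase to the SMD (solvation model based on density) continuum model of acetonitrile at B3LYP-D3(BJ)/def2-SVP, in electronic energy, raises the barrier, counted from the reactant at its lowest located minimum, by 1.6 kcal/mol. Where does the step end? The aminoborane lies at the close of the path, with a reaction energy of -24.9 kcal/mol at PBE0-D3(BJ)/def2-SVP//B3LYP-D3(BJ)/def2-SVP in the gas phase, in electronic energy, between the reactant and the product, each at its lowest located minimum.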